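For the step `[H]/N=C(/C)[NH:3][O:4][CH2:2]C>>[H]/N=C(/C)[N@H+:3]([O-:4])[CH2:2]C`, what barrier do two kinds of calculation on one set of geometries give, where does this step stand among its class, and what allowance belongs to a next step of that class?

O4 carries an ethyl group through its methylene carbon C2, whose other neighbour is a methyl group, and N3, the nitrogen joined to O4, carries one hydrogen and an imine carbon. In this step a carbon-nitrogen bond forms and a carbon-oxygen bond breaks; the steps of its class, steps that start from one molecule, taken from two public data sets and computed anew, all share this pattern of bonds between the same elements. Of a structure only the changing bonds, and which of them have an atom in common, decide on membership; 10 non-hydrogen atoms is the largest member's size.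

The reactant has a nitrogen-oxygen single bond at its centre, with C2 one bond from O4 and two bonds from N3. The imine carbon on N3 bears a methyl group, and the nitrogen doubly bonded to that carbon bears a hydrogen. The reactant carries no formal charge. C2-O4 breaks and C2-N3 forms, so the ethyl group passes from O4 to the neighbouring N3 in the same step. In the product N3 bears four substituents, the ethyl group on the new bond among them, and has a formal positive charge. O4 has N3 as its one neighbour and bears a formal negative charge.

On geometries from B3LYP-D3(BJ)/def2-SVP throughout: electronic energies in the gas phase, with barriers from the minimum at the reactant end of the path. The barrier of this step: 79.4 kcal/mol at B3LYP/def2-SVP; 78.6 kcal/mol at B3LYP-D3(BJ)/def2-SVP; the move, -0.8 kcal/mol. Its class, 120 steps computed alike, has a median of -0.8 kcal/mol for that change, with eight of ten from -1.8 kcal/mol to -0.2 kcal/mol: this step lies inside that span. The class's median move, -0.8 kcal/mol, is smaller than the allowance: on a next step of this class computed alike it is the allowance that counts: 1.0 kcal/mol around the barrier at B3LYP/def2-SVP with the median added, as in eight of ten or more of these steps. If nothing is added, this step's barrier at B3LYP/def2-SVP is 0.8 kcal/mol off the one at B3LYP-D3(BJ)/def2-SVP; once the median is added the distance is 0.0 kcal/mol (the sum: 78.6 kcal/mol): within the allowance. This step belongs to the 120 steps counted.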